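`CC(C)(C)[C:1]#[N+:2][N-:4][CH:5]=[CH2:6]`

In the structures as drawn, a tert-butyl group sits on C1, and a vinyl group made up of C5 and C6 sits on N4: `CC(C)(C)[C:1]#[N+:2][N-:4][CH:5]=[CH2:6]>>CC(C)(C)[C:1]1=[N:2][N:4]=[CH:5][CH2:6]1`. The step drawn here, read from left to right, is a 1,5-electrocyclisation of an N-vinyl nitrile imine.

The reactant is one neutral molecule that carries two formal charges. Its five reacting atoms form an open chain in the order C1, N2, N4, C5, C6. C1 is bonded to the quaternary carbon of the tert-butyl group and, by a triple bond, to N2; it bears no hydrogen. N2 carries the formal positive charge and has two neighbours, C1 and N4. N4 carries the formal negative charge and also has two neighbours, N2 and C5. Neither nitrogen bears a hydrogen or a further group. C5 bears one hydrogen and is joined to N4 by a single bond and to C6 by a double bond. C6 is the methylene end of the chain, with two hydrogens and C5 as its one neighbour beyond them.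

The two ends of the chain, C1 and C6, are the atoms to be joined. C1-C6 forms, the one bond that forms in this step, and none breaks. C5-C6 drops to a single bond. N4-C5 rises to a double bond. C1-N2, a triple bond in the reactant, is a double bond in the product. Every hydrogen stays on its carbon, and the tert-butyl group keeps all its bonds.

The product, `CC(C)(C)[C:1]1=[N:2][N:4]=[CH:5][CH2:6]1`, is a neutral five-membered ring of three carbons and two adjacent nitrogens, closed by the new bond, with the two-hydrogen carbon C6 between C1 and C5.

In this class one molecule passes through the saddle point; level, geometries and harmonic frequencies: B3LYP-D3(BJ)/def2-SVP; an ideal gas, 298.15 K, 1 atm; barriers count from the reactant at its lowest located minimum. A Gibbs free energy of activation adds to the electronic barrier the changes in zero-point energy, thermal enthalpy and, times minus the temperature, entropy. The barrier goes from 17.3 kcal/mol in electronic energy to 18.0 kcal/mol in free energy: by +0.7 kcal/mol. The entropy term alone comes to +2.1 kcal/mol: a single molecule keeps its translation and nearly all its rotation on the way to the saddle point. 99 reactions counted for the class: a median correction of +0.7 kcal/mol, four in five between -0.1 kcal/mol and +1.2 kcal/mol; here it lies inside that range. For a further reaction of the class: its electronic barrier plus 0.7 kcal/mol, margin 0.8 kcal/mol: enough in at least four of five counted reactions. For this reaction the sum is 18.0 kcal/mol, the computed barrier 18.0 kcal/mol: a gap of 0.0 kcal/mol, inside the margin.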